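An aldehyde oxygen and an ethoxy group sit on or beside the reacting atoms of `[CH2:2]=[CH:5][CH:1]=[O:8].CCO[CH:6]=[CH2:7]>>CCO[C@H:6]1[CH2:2][CH:5]=[CH:1][O:8][CH2:7]1`. As drawn, from left to right, this step is a hetero-Diels-Alder reaction of a heterodiene with an alkene. The left side holds two molecules. The first, `[CH2:2]=[CH:5][CH:1]=[O:8]`, is acrolein, an aldehyde whose carbon C1 carries a vinyl group: O8 is double-bonded to C1, C1 is joined to C5, and C5 is double-bonded to the methylene end C2. The second, `[CH2:7]=[CH:6]OCC`, is ethyl vinyl ether: its ethoxy oxygen sits on C6, and C6 is double-bonded to the methylene end C7. The right side holds one molecule, `CCO[C@H:6]1[CH2:2][CH:5]=[CH:1][O:8][CH2:7]1`, a ring of six atoms, five carbons and one oxygen, with the ethoxy group on the ring carbon C6, drawn with a defined configuration. Two bonds are new there: C2-C6 and O8-C7. C2-C5 drops to a single bond, C1-O8 drops to a single bond, and C6-C7 drops to a single bond. C5-C1 rises to a double bond. The comparison is of electronic energies in the gas phase; by reaction energy is meant the difference between the separate, relaxed molecules of the two sides; the geometries come from B3LYP-D3(BJ)/def2-SVP and stay the same at both levels. At B3LYP/def2-SVP this step's reaction energy is -21.5 kcal/mol; at B3LYP-D3(BJ)/def2-SVP it is -26.9 kcal/mol: the reaction energy shifts by -5.4 kcal/mol. In this class, with 174 steps counted, the same change of level shifts the reaction energy by -6.8 kcal/mol in the median, by -8.8 kcal/mol to -5.6 kcal/mol in eight of ten; this step is among those counted and lies over that span. On a further step of the class, the estimate of the reaction energy at B3LYP-D3(BJ)/def2-SVP is the value at B3LYP/def2-SVP less 6.8 kcal/mol, give or take 2.0 kcal/mol (how far the span above reaches from its median); such a margin covers the move from one level to the other and says nothing of the error left at the second. On this step: -21.5 kcal/mol less 6.8 kcal/mol gives -28.3 kcal/mol; the calculation at B3LYP-D3(BJ)/def2-SVP has -26.9 kcal/mol; 1.4 kcal/mol apart, inside the margin; a step beyond the span's end nearer the median can still lie inside the margin, which is the span's longer side.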